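Start with the groups on the reacting atoms, as drawn in `C/[N+:3]([CH2-:8])=[CH:4]/[C:2](C)=O.[CH:6]#[CH:5]>>C[N:3]1[CH2:8][CH:5]=[CH:6][C@@H:4]1[C:2](C)=O`. The step drawn here, read from left to right, is a 1,3-dipolar cycloaddition of an azomethine ylide to an alkyne. Which atoms of the ylide react? C4 and C8, both bonded to N3. C4 carries one hydrogen and the acetyl group, attached through C2. C8 is a methylene end with the formal negative charge. N3 bears the formal positive charge and a methyl group, and it is doubly bonded to C4. What does the partner offer? Acetylene has one hydrogen on each of C5 and C6. Which bonds change? C4-C6 forms and C8-C5 forms, while C6-C5, triple in acetylene, is a double bond in the product, and N3-C4 goes from double to single. New in the product is a five-membered ring of N3, C8, C5, C6 and C4, with N3 neutral and C4 a stereocentre. One level throughout, B3LYP-D3(BJ)/def2-SVP, gas phase, geometries and harmonic frequencies included; in this class two molecules meet at the saddle point; each barrier is taken from the separated molecules. At absolute zero the vibrations still hold energy, the zero-point energy; its change up to the saddle point corrects the electronic barrier. This step's barrier: 2.9 kcal/mol in electronic energy, 4.0 kcal/mol with zero-point energy; the correction is +1.1 kcal/mol. The class is counted over 209 steps: their median correction is +1.2 kcal/mol, and four in five of them fall between +0.7 kcal/mol and +1.6 kcal/mol; the step told here lies inside that range. On a further step of the class add 1.2 kcal/mol to the electronic barrier and keep a margin of 0.5 kcal/mol: that held in at least four of five counted steps. For this step the sum is 4.1 kcal/mol, the computed barrier 4.0 kcal/mol: a gap of 0.1 kcal/mol, inside the margin.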